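What happens when this sulfine meets this alkene, and what margin do I keep on the next step like it?

Good question; start from what sits at the reacting atoms in `C/[C:5](C1OCCO1)=[S+:2]\[O-:6].FC(F)(F)[CH:7]=[CH2:8]>>C[C@:5]1(C2OCCO2)[S:2][O:6][CH2:8][C@@H:7]1C(F)(F)F`. On the sulfine, C5 carries a methyl group and, through the carbon between two oxygens, a five-membered ring of two oxygens and three carbons. C5 is double-bonded to S2, which bears a formal positive charge and holds O6, which bears a formal negative charge. On the alkene, C7 carries one hydrogen and the trifluoromethyl group, and C8 is a methylene end.

As drawn, from left to right, this step is a 1,3-dipolar cycloaddition of a sulfine (a thiocarbonyl oxide) to an alkene. This sulfine has two forms, and this step starts from the one with the larger group on carbon across from the oxygen; its barrier and reaction energy count from that form alone.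

Two bonds form: C5-C7 forms between the sulfine carbon and the alkene carbon with the trifluoromethyl group, and O6-C8 forms between the sulfine oxygen and the methylene end. C5-S2 drops to a single bond, and C7-C8 drops to a single bond. The product carries neither formal charge. It is a five-membered ring, drawn in the order S2, O6, C8, C7, C5. C5 and C7 are stereocentres in that drawing. The transition state is exo, with the trifluoromethyl group as the reference group, and its reacting atoms form a ring of five atoms.

Every barrier here is an electronic energy at B3LYP-D3(BJ)/def2-SVP; barriers are heights above the separated molecules; a solvent model enters by single points alone, on the geometries optimised in the gas phase. In the gas phase this step's barrier is 12.8 kcal/mol; in a conductor-like polarizable continuum model of acetonitrile it is 16.1 kcal/mol, a shift of +3.3 kcal/mol with the change of medium. Taking the 492 counted steps of the class together, a median shift of +2.5 kcal/mol is found, and a span of +1.2 kcal/mol to +3.6 kcal/mol for eight of ten; this step belongs to those counted and lies within that span. Should a further step of the class come up, to get the barrier in the conductor-like model of acetonitrile, add 2.5 kcal/mol to the one in the gas phase; the margin that goes with the estimate is 1.3 kcal/mol (so far does the span reach from its median); no error of a continuum model is in that margin, only the spread of the shift; with 1.3 kcal/mol of margin on 2.5 kcal/mol, eight cases of ten share the sign of the shift, while its size runs from +1.2 kcal/mol to +3.6 kcal/mol. On the present step 12.8 kcal/mol plus 2.5 kcal/mol comes out at 15.3 kcal/mol, while the conductor-like model of acetonitrile gives 16.1 kcal/mol, and that leaves 0.8 kcal/mol, inside the margin; had nothing been added, 3.3 kcal/mol would lie between the two. A basis as small as def2-SVP describes oxidised sulfur poorly. With the geometries unchanged, a better level, ωB97M-V/def2-TZVP, gives this step a gas-phase barrier of 24.8 kcal/mol.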